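`C/[CH:4]=[CH:5]/[CH2:3][O:8]/[CH:9]=[CH:2]/c1cccc(C(F)(F)F)c1>>C[C@H:4]([CH:5]=[CH2:3])[C@H:2](c1cccc(C(F)(F)F)c1)[CH:9]=[O:8]`

`C/[CH:4]=[CH:5]/[CH2:3][O:8]/[CH:9]=[CH:2]/C1CC1>>C[C@@H:4]([CH:5]=[CH2:3])[C@@H:2](C1CC1)[CH:9]=[O:8]`

One class holds both reactions shown: taken from left to right as drawn, either one is a Claisen-type [3,3]-sigmatropic rearrangement of an allyl vinyl or allyl aryl ether, sulfide or amine.

Both the 3-(trifluoromethyl)phenyl member and the cyclopropyl member are built on one and the same six-atom chain, with an ether oxygen in the middle of it. On the left-hand side of each, O8 is bonded to C3 and to C9. C3 is a methylene carbon joined to C5, C5 is double-bonded to C4, and C4 carries a methyl group. That is the allyl half of the ether. C9 is double-bonded to C2, and that is the vinyl half. On the right-hand side of each stands a single open-chain aldehyde with a terminal vinyl group.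

The right-hand side has a new bond, C2-C4, which forms. O8-C3 breaks, and the ether is gone. C9-O8 rises to a double bond, giving the aldehyde. C3-C5 rises to a double bond, giving the vinyl group. C2-C9 drops to a single bond, and C5-C4 drops to a single bond.

The one group that is changed sits directly on C2, an atom whose bonds change, on both sides of the reaction. In the 3-(trifluoromethyl)phenyl member it is a benzene ring joined to C2 through one ring carbon, with the trifluoromethyl group at the meta position of that ring, off the atoms whose bonds change. In the cyclopropyl member it is a three-membered carbon ring, joined to C2 through one ring carbon.

Reactants and products keep the structures optimised at B3LYP-D3(BJ)/def2-SVP, where their harmonic frequencies are computed as well; lower means further towards the negative; at 1.0 kcal/mol or less apart, two reaction energies are too close to call; the reaction energies compared come from the single level B3LYP-D3(BJ)/def2-SVP, for the gas phase; a reaction energy is, for both members, the difference between the reactant and the product, each at its lowest located minimum, left-hand side subtracted from right-hand side; the conditions behind a free energy are an ideal gas at 1 atm for each molecule, and 298.15 K.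

The 3-(trifluoromethyl)phenyl member's reaction energy in electronic energy amounts to -10.5 kcal/mol, the cyclopropyl member's to -14.7 kcal/mol: the cyclopropyl member is lower in reaction energy by 4.2 kcal/mol.

In free energy the reaction energy of the 3-(trifluoromethyl)phenyl member is -9.8 kcal/mol and that of the cyclopropyl member -13.4 kcal/mol: the cyclopropyl member is lower in reaction energy by 3.6 kcal/mol.

Subtracting the 3-(trifluoromethyl)phenyl member's reaction energy from the cyclopropyl member's gives the energy of a formal exchange: the cyclopropyl member's reaction forwards, the 3-(trifluoromethyl)phenyl member's backwards.

As the kind of energy changes, the 3-(trifluoromethyl)phenyl member's reaction energy shifts by +0.7 kcal/mol, the cyclopropyl member's by +1.3 kcal/mol; the difference between the two changes by 0.6 kcal/mol, from -4.2 kcal/mol to -3.6 kcal/mol.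

In this class, where 1,477 pairs of 1,515 reactions are counted, 0.6 kcal/mol is the median size of a difference's change, 0.7 kcal/mol that of a reaction energy's shift; in eight pairs out of ten the change is 1.2 kcal/mol or less; for the 1,083 pairs that can be ranked in electronic energy, the ranking in free energy is the same in 939, reversed in none and too close to call in 144; this pair was itself counted.

On a further pair from this class, the difference in electronic energy is kept as the estimate in free energy, with 1.2 kcal/mol either way covering eight cases out of ten; in 939 of the 1,083 ranked pairs the lower member stays the same; the 0.6 kcal/mol of a difference compares with 0.7 kcal/mol for a reaction energy on its own: larger, though not double; agreement between the two settings is counted; the accuracy of the harmonic treatment is a separate matter.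

Carried over unchanged, this pair's difference would be off by 0.6 kcal/mol, within the 1.2 kcal/mol allowed; the ranking is the same both times: the cyclopropyl member lies lower in electronic energy and in free energy.

How often such an estimate holds was counted on some computed cases of the class; for further cases it may hold less often.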